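`N[CH:6]([NH:1]O)[CH2:4][OH:8]`

Which of the bonds among C4, C6, N1 and O8 have to be made and broken in `N[CH:6]([NH:1]O)[CH2:4][OH:8]>>N[CH:6]([OH:8])[CH2:4][NH:1]O`? In this step, as in every member of its class, a carbon-nitrogen bond forms, a carbon-oxygen bond forms, a carbon-nitrogen bond breaks and a carbon-oxygen bond breaks; the members are steps that start from one molecule, all from two public data sets and recomputed here. The class takes in which changing bonds share an atom and leaves out all else in a structure; in size the members go up to 9 non-hydrogen atoms.

What is the reactant? It is an open chain built on two carbons, with no formal charge on any atom. C6 carries an amino group, one hydrogen and N1, and it is joined to the methylene carbon C4. N1 is the nitrogen of a hydroxyamino group, with one hydrogen and a hydroxyl oxygen on it. C4 carries O8, the oxygen of a hydroxyl group.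

How many atoms take part? The molecule has six non-hydrogen atoms, and four of them react. The other two are the amino nitrogen on C6 and the hydroxyl oxygen on N1.

Which bonds change? C4-O8 breaks and C6-N1 breaks, while C4-N1 forms and C6-O8 forms. At the saddle point the reacting atoms form a ring of four atoms, with C4, N1, C6 and O8 in that order around it.

What is new in the product? In `N[CH:6]([OH:8])[CH2:4][NH:1]O`, C6 bears O8 as a hydroxyl group beside its amino group, and the methylene carbon C4 bears the hydroxyamino group through N1.

In this class one molecule passes through the saddle point; level, geometries and harmonic frequencies: B3LYP-D3(BJ)/def2-SVP, gas phase; both barriers count from the minimum at the reactant end of the path. The zero-point energy is the vibrational energy left at absolute zero; the saddle point's share less the starting point's is added to the electronic barrier. This step's barrier goes from 90.5 kcal/mol in electronic energy to 85.7 kcal/mol with zero-point energy: by -4.8 kcal/mol. The class is counted over 104 steps: their median correction is -4.0 kcal/mol, and four in five of them fall between -4.6 kcal/mol and -2.8 kcal/mol; the step told here lies under that range. A margin of 1.2 kcal/mol around the electronic barrier less 4.0 kcal/mol took in at least four in five of these steps: keep it for a further step. What the median correction gives here, 86.5 kcal/mol, misses the computed 85.7 kcal/mol by 0.8 kcal/mol: inside the margin; the margin is the longer of that range's two sides from the median, so a step beyond the end nearer the median can still lie inside it.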